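The ring in which the bonds change has six atoms, and the reaction as drawn names them: `Cl[C:4]1=[CH:2]C[CH:5]=[CH:9]1.Fc1cccc([CH:1]=[O:6])c1>>Fc1cccc([C@@H:1]2[C@@H:2]3C[C@@H:5]([CH:9]=[C:4]3Cl)[O:6]2)c1`. Four of them, C4, C2, C5 and C9, come from the five-membered ring of the chlorinated diene, where C4 bears the chlorine and a methylene bridges C2 and C5. The other two, C1 and O6, are the carbonyl group of the aldehyde, whose C1 carries the fluorine-bearing benzene ring. As drawn, from left to right, this step is a hetero-Diels-Alder reaction of a diene with a heterodienophile. Two bonds form: C2-C1 is a new bond and C5-O6 closes the ring. C4-C9 rises to a double bond, while C2-C4, C9-C5 and C1-O6 each drop to a single bond. The transition state on this path is exo.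

What remains open can be put as questions. How high is the climb to that saddle point? What happens to the figure when the kind of energy changes, and what happens when the same structures are taken to another level of theory?

Energies are given in electronic energy at ωB97M-V/def2-TZVP//B3LYP-D3(BJ)/def2-SVP in the gas phase and a barrier is counted from the separated molecules, unless something else is named. On that convention the exo saddle point carries a barrier that comes to 19.6 kcal/mol in electronic energy above the separated molecules at ωB97M-V/def2-TZVP//B3LYP-D3(BJ)/def2-SVP in the gas phase. The series of kinds of energy starts from this figure. The first correction brings a barrier that comes to 21.5 kcal/mol in electronic energy with zero-point energy above the separated molecules at ωB97M-V/def2-TZVP//B3LYP-D3(BJ)/def2-SVP in the gas phase. Thermal terms then bring a barrier that comes to 20.8 kcal/mol in enthalpy above the separated molecules at ωB97M-V/def2-TZVP//B3LYP-D3(BJ)/def2-SVP in the gas phase. The free energy comes next, with a barrier that comes to 34.9 kcal/mol in free energy (harmonic, 1 atm) above the separated molecules at ωB97M-V/def2-TZVP//B3LYP-D3(BJ)/def2-SVP in the gas phase. On the structures' own level, going from electronic energy to free energy (harmonic, 1 atm) at B3LYP-D3(BJ)/def2-SVP in the gas phase raises the barrier, counted from the separated molecules, by 15.3 kcal/mol. A different treatment of the low modes brings a barrier that comes to 35.8 kcal/mol in free energy (low modes after Grimme, 1 atm) above the separated molecules at ωB97M-V/def2-TZVP//B3LYP-D3(BJ)/def2-SVP in the gas phase.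

The standard state of a dissolved species is the reference concentration to which its free energy is referred, in place of a reference pressure. On a concentration reference the same saddle point carries a barrier that comes to 33.0 kcal/mol in free energy (harmonic, 1 M) above the separated molecules at ωB97M-V/def2-TZVP//B3LYP-D3(BJ)/def2-SVP in the gas phase. With the low modes treated the other way, it carries a barrier that comes to 33.9 kcal/mol in free energy (low modes after Grimme, 1 M) above the separated molecules at ωB97M-V/def2-TZVP//B3LYP-D3(BJ)/def2-SVP in the gas phase.

The structures stay fixed for the last comparison, and only the method of the energy changes. Level after level on the same structures (the saddle point and the minima on both sides, from B3LYP-D3(BJ)/def2-SVP), the barrier in electronic energy above the separated molecules in the gas phase reads 16.5 kcal/mol at B3LYP-D3(BJ)/def2-SVP, 18.9 kcal/mol at M06-2X/6-311+G(d,p), 20.5 kcal/mol at M06-2X/def2-TZVP and 19.6 kcal/mol at ωB97M-V/def2-TZVP. Taken against the level of the geometry, in electronic energy in the gas phase, the change from B3LYP-D3(BJ)/def2-SVP to M06-2X/6-311+G(d,p)//B3LYP-D3(BJ)/def2-SVP raises the barrier, counted from the separated molecules, by 2.4 kcal/mol. On the same reckoning, in electronic energy in the gas phase, the change from B3LYP-D3(BJ)/def2-SVP to M06-2X/def2-TZVP//B3LYP-D3(BJ)/def2-SVP raises the barrier, counted from the separated molecules, by 4.0 kcal/mol.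

The step leads to the bicyclic product. It has a 1.2 kcal/mol reaction energy in electronic energy between the minima at the two ends of the path at B3LYP-D3(BJ)/def2-SVP in the gas phase. It also has a -4.6 kcal/mol reaction energy in electronic energy between the minima at the two ends of the path at ωB97M-V/def2-TZVP//B3LYP-D3(BJ)/def2-SVP in the gas phase.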